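`CC[C:1]([C-:7](S(C)(=O)=O)[N+:9](C)=[CH2:5])=[O:4]`

A methylsulfonyl group on C7, an ethyl group on C1 and a methyl group on N9 stand at the reacting atoms of the step as drawn: `CC[C:1]([C-:7](S(C)(=O)=O)[N+:9](C)=[CH2:5])=[O:4]>>CC[C:1]1=[C:7](S(C)(=O)=O)[N:9](C)[CH2:5][O:4]1`. The step drawn here, read from left to right, is a ring closure of an acyl azomethine ylide to a 4-oxazoline. The reactant is an open chain. Its C5 is a methylene carbon double-bonded to N9, and N9 holds the formal positive charge. N9 is also bonded to C7, which holds the formal negative charge, so the two charges stand on adjacent atoms. C7 is bonded to C1, a carbonyl carbon double-bonded to O4. The product is neutral and holds a five-membered ring with one oxygen and one nitrogen. C5-O4 is the one new bond, joining the methylene carbon to the carbonyl oxygen, and no bond breaks. In the same step, N9-C5 drops to a single bond, C1-O4 drops to a single bond, and C7-C1 rises to a double bond. O4 in the product stands between C1 and C5, with single bonds to both. N9 has three single bonds, to C5, C7 and its methyl group. The energies are electronic, in the gas phase; the two levels differ in how the energy is computed, not in the structures: the geometries are those of B3LYP-D3(BJ)/def2-SVP; reaction energies are differences between the reactant and the product, each at its lowest located minimum. At B3LYP/def2-SVP this step's reaction energy is -12.8 kcal/mol; at B3LYP-D3(BJ)/def2-SVP it is -11.6 kcal/mol; the shift is +1.2 kcal/mol. In this class, with 55 steps counted, the shift has its median at +1.0 kcal/mol; +0.4 kcal/mol to +1.7 kcal/mol holds eight of ten; among those counted, this step lies inside that span. With a further step of this class in hand, the class's rule gives that step's reaction energy at B3LYP-D3(BJ)/def2-SVP as the one at B3LYP/def2-SVP plus 1.0 kcal/mol, allowing 0.7 kcal/mol, that span's farthest reach from its median; what the margin covers is the shift's spread among the counted steps, not the error of either level; in this class the margin exceeds half of the median shift (0.7 kcal/mol against 1.0 kcal/mol): eight of ten counted steps shift the same way, by anything from +0.4 kcal/mol to +1.7 kcal/mol, so the rule gives the direction rather than the size. Worked on this step, -12.8 kcal/mol plus 1.0 kcal/mol makes -11.8 kcal/mol, against -11.6 kcal/mol at B3LYP-D3(BJ)/def2-SVP, 0.2 kcal/mol away, inside the margin; the rule aside, 1.2 kcal/mol separates the value at B3LYP/def2-SVP from the value at B3LYP-D3(BJ)/def2-SVP.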